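Start with what hangs on the reacting carbons in `C[C:2](C)=[C:3](C)[CH:5](C)[CH:9]=O`. C2 is an alkene carbon carrying two methyl groups. Its partner in the double bond, C3, carries one methyl group and is joined to C5. C5 is a saturated carbon with one hydrogen, one methyl group and the aldehyde carbon C9. In the product `C[C:2](C)([CH:9]=O)/[C:3](C)=[CH:5]\C` the formyl group sits on C2, which has become a quaternary carbon, and the double bond lies between C3 and C5. So C2-C9 forms and C9-C5 breaks, while C2-C3 drops to a single bond and C3-C5 rises to a double bond. The four reacting atoms C2, C3, C5 and C9 make up a ring of four atoms at the transition state.

What would one expect from the drawing alone? The forecaster reasoned that a formyl carbon should be reluctant to bridge the three-carbon unit. It thought that the methyl groups on C2 and C3 would stabilise the allyl-like fragment left when the formyl group loosens. The forecaster concluded that C9-C5 would stretch before C2-C9 begins to close, and it pictured the path as two stages sharing one transition state. The forecaster judged the methyl groups on C2 to be a further cause of delay for the new bond. It also argued that the swap of alkene and carbon substitution patterns should roughly cancel, so that the transition state would sit in the middle of the path. For the barrier, the forecaster assumed a near-homolytic loosening of the old bond that would be partly paid back by the new bonding at C2.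

Now to the calculation, and two conventions come with it. For the energies, the level is B3LYP-D3(BJ)/def2-SVP in the gas phase and the energies are given in electronic energy, unless something else is named; a barrier is counted from the minimum at the reactant end of the path. For the bonds, bond orders are Wiberg bond orders in the IAO basis.

The place to look is close to the top of the path, where the formyl carbon hangs between its old and its new partner: 51% into the stretch of the path in which the bonds change, the electronic energy at B3LYP-D3(BJ)/def2-SVP in the gas phase stands at 48.6 kcal/mol above the minimum at the reactant end of the path; C2-C9 is 2.02 Å long (bond order 0.37), C9-C5 is 1.96 Å long (0.49). As for the top itself, the transition state comes at 54% of the stretch of the path in which the bonds change. On its position: the blind forecast that the transition state would be central holds: judged by how far the bond changes have come, the transition state is central. For the climb the path shows a barrier in electronic energy above the minimum at the reactant end of the path at B3LYP-D3(BJ)/def2-SVP in the gas phase that comes to 49.1 kcal/mol. A single-point check on the same geometries returns a barrier in electronic energy above the minimum at the reactant end of the path at ωB97M-V/def2-TZVP//B3LYP-D3(BJ)/def2-SVP in the gas phase that comes to 50.3 kcal/mol. Set against the height of the path, the blind forecast of 52.0 kcal/mol for the barrier in electronic energy above the minimum at the reactant end of the path at B3LYP-D3(BJ)/def2-SVP in the gas phase was 2.9 kcal/mol too high.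

Do the two bonds to C9 change one after the other? For the new bond, C2-C9 is half changed at 57% of the stretch of the path in which the bonds change. For the old bond, C9-C5 is half changed at 50% of that stretch. Concerning the sequence, the blind forecast that C9-C5 would change before C2-C9 along the path has the numbers leaning in its favour: they put C9-C5 ahead, though not by enough on every measure for a firm call. The forecast that the path would run in two stages does not hold: the path has a single stage.

What remains is to see where the formyl group stands at the product end of the stretch, and what the energy is there: 100% into the stretch of the path in which the bonds change, the electronic energy at B3LYP-D3(BJ)/def2-SVP in the gas phase stands at 16.5 kcal/mol above the minimum at the reactant end of the path; C2-C9 is 1.58 Å long (bond order 0.90), C9-C5 is 2.54 Å long (0.07).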